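`CC(=O)[C:5]([CH:1]=[CH2:9])=[CH2:4].C/[N:6]=[CH:2]/C1CC1`

C5 of the diene `[CH2:9]=[CH:1][C:5](=[CH2:4])C(C)=O` carries an acetyl group and is bonded to the two carbons C4 and C1, while the imine `C/[N:6]=[CH:2]/C1CC1` has a cyclopropyl group on C2 and a methyl group on N6. With labels, the step is `CC(=O)[C:5]([CH:1]=[CH2:9])=[CH2:4].C/[N:6]=[CH:2]/C1CC1>>CC(=O)[C:5]1=[CH:1][CH2:9][N:6](C)[C@@H:2](C2CC2)[CH2:4]1`. As drawn, from left to right, this step is a hetero-Diels-Alder reaction of a diene with a heterodienophile. C4-C2 and C9-N6 form and close a six-membered ring. C2-N6, C4-C5 and C1-C9 each drop to a single bond, and C5-C1 rises to a double bond.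

The forecaster reasoned that the acetyl group would pull electron density out of the diene and leave a mismatch with an imine carrying only an alkyl group and a lone pair. A neutral imine was expected to be a less willing dienophile than an activated alkene, since its carbon-nitrogen pi bond should be stronger and its lone pair should repel the approaching terminus. With no acid to activate the imine, the barrier should stand above that of an activated all-carbon pairing. The forecaster reasoned that two pi bonds turning into two sigma bonds would make the step strongly favourable. It expected the carbon-nitrogen pi bond to release less on this conversion than a carbon-carbon one. The acetyl group should keep its conjugation with the C5-C1 double bond.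

Unless something else is named, barriers are counted from the separated molecules and given in electronic energy, in the gas phase, at ωB97M-V/def2-TZVP//B3LYP-D3(BJ)/def2-SVP. For this saddle point the calculation gives a 20.9 kcal/mol barrier in electronic energy above the separated molecules at ωB97M-V/def2-TZVP//B3LYP-D3(BJ)/def2-SVP in the gas phase. The blind forecast of 26.0 kcal/mol for the barrier in electronic energy above the separated molecules at ωB97M-V/def2-TZVP//B3LYP-D3(BJ)/def2-SVP in the gas phase turned out 5.1 kcal/mol too high. The next kind of energy brings a 22.7 kcal/mol barrier in electronic energy with zero-point energy above the separated molecules at ωB97M-V/def2-TZVP//B3LYP-D3(BJ)/def2-SVP in the gas phase. Enthalpy then stands at a 21.9 kcal/mol barrier in enthalpy above the separated molecules at ωB97M-V/def2-TZVP//B3LYP-D3(BJ)/def2-SVP in the gas phase. The step to free energy brings a 36.0 kcal/mol barrier in free energy (harmonic, 1 atm) above the separated molecules at ωB97M-V/def2-TZVP//B3LYP-D3(BJ)/def2-SVP in the gas phase. Going from electronic energy to free energy (harmonic, 1 atm) at B3LYP-D3(BJ)/def2-SVP in the gas phase raises the barrier, counted from the separated molecules, by 15.1 kcal/mol.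

The treatment of low modes after Grimme gives each vibration an entropy between that of a harmonic oscillator and that of a free rotor, the closer to the rotor the softer the vibration, while zero-point energy and enthalpy stay harmonic. With this treatment the saddle point has a 36.7 kcal/mol barrier in free energy (low modes after Grimme, 1 atm) above the separated molecules at ωB97M-V/def2-TZVP//B3LYP-D3(BJ)/def2-SVP in the gas phase. A change of standard state gives a 34.1 kcal/mol barrier in free energy (harmonic, 1 M) above the separated molecules at ωB97M-V/def2-TZVP//B3LYP-D3(BJ)/def2-SVP in the gas phase. The Grimme treatment at that standard state gives a 34.8 kcal/mol barrier in free energy (low modes after Grimme, 1 M) above the separated molecules at ωB97M-V/def2-TZVP//B3LYP-D3(BJ)/def2-SVP in the gas phase.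

The path has a reaction energy of -26.3 kcal/mol in electronic energy between the minima at the two ends of the path at B3LYP-D3(BJ)/def2-SVP in the gas phase. The same path has a reaction energy of -27.2 kcal/mol in electronic energy between the minima at the two ends of the path at ωB97M-V/def2-TZVP//B3LYP-D3(BJ)/def2-SVP in the gas phase. The two sides have a reaction energy of -37.6 kcal/mol in electronic energy between the separate, relaxed molecules of the two sides at ωB97M-V/def2-TZVP//B3LYP-D3(BJ)/def2-SVP in the gas phase. The blind forecast of -34.0 kcal/mol for the reaction energy in electronic energy between the separate, relaxed molecules of the two sides at ωB97M-V/def2-TZVP//B3LYP-D3(BJ)/def2-SVP in the gas phase turned out 3.6 kcal/mol too high.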